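Let us start from what is drawn. In the methyl member, `C/[C:7](O)=[C:1](/O)[C:9](N)=[O:4]`, an amide carbonyl C9-O4 is attached to C1, and C1 is doubly bonded to C7. C1 carries a hydroxyl group; C7 carries a hydroxyl group and a methyl group. In the hydrogen member, `N[C:9](=[O:4])/[C:1](O)=[CH:7]/O`, a hydrogen stands on C7 where the methyl group was, and all the rest is unchanged. The step is a ring closure: C7-O4 forms, C1-C7 drops to a single bond, C1-C9 rises to a double bond, and C9-O4 drops to a single bond. The product `CC1(O)OC(N)=C1O` holds a ring of four atoms, and the reacting atoms make a ring of four at the transition state too. The group that we vary sits directly on an atom that gains a bond.

What would one say from the structures alone? The forecaster reasoned that positive character should build on C7 as the oxygen approaches, and that a methyl group there would donate electron density and soften the cost. It also thought that added substitution at the ring-forming carbon should compress the angle there and ease the closure. Against this the forecaster pictured a cost for rotating the methyl group past the hydroxyl group on C1 (mistakenly, as the methyl group starts trans to that hydroxyl group and cis to the amide), a cost which it expected to weigh little. The methyl member should then reach the top somewhat more easily.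

Now we need energies: what follows is electronic energy at ωB97M-V/def2-TZVP on geometries from B3LYP-D3(BJ)/def2-SVP in the gas phase wherever nothing else is named, with each barrier counted from the minimum at the reactant end of the path. The calculation gives the effect of the change directly: the barrier in electronic energy above the minimum at the reactant end of the path at ωB97M-V/def2-TZVP//B3LYP-D3(BJ)/def2-SVP in the gas phase of the methyl member and that of the hydrogen member lie 0.3 kcal/mol apart, which counts as about the same. On the two barriers: the blind forecast that the methyl member would have the lower barrier does not hold: the barrier in electronic energy above the minimum at the reactant end of the path at ωB97M-V/def2-TZVP//B3LYP-D3(BJ)/def2-SVP in the gas phase for the hydrogen member, 54.6 kcal/mol, and that for the methyl member, 54.3 kcal/mol, are about the same.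

Next we look at each transition state, beginning with the new bond at the substituted carbon. By the calculation, C7-O4 at the transition state of the methyl member, 1.96 Å, is longer than that bond at the transition state of the hydrogen member, 1.90 Å. As for position on the path, the transition state is central in both members.

Then the charges on the two atoms that meet; the charges are IAO charges and the bond orders are of Wiberg's kind, in the IAO basis, at B3LYP-D3(BJ)/def2-SVP. On the carbon, the calculation gives that the charge on C7 at the transition state of the hydrogen member, 0.24 e, is more negative than that at the transition state of the methyl member, 0.39 e. On the oxygen, the charge on O4 at the transition state of the methyl member, -0.52 e, is more negative than that at the transition state of the hydrogen member, -0.49 e.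

That leaves where the step ends, and the calculation gives that the reaction energy in electronic energy between the minima at the two ends of the path at ωB97M-V/def2-TZVP//B3LYP-D3(BJ)/def2-SVP in the gas phase for the methyl member, 41.5 kcal/mol, is lower than that for the hydrogen member, 42.8 kcal/mol.

A word on the geometry's own level to close. There the calculation gives a barrier of 57.2 kcal/mol in electronic energy above the minimum at the reactant end of the path at B3LYP-D3(BJ)/def2-SVP in the gas phase for the methyl member. Beside it stands a barrier of 56.4 kcal/mol in electronic energy above the minimum at the reactant end of the path at B3LYP-D3(BJ)/def2-SVP in the gas phase for the hydrogen member.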